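`[H]/N=[CH:4]/[N:2](O)/[C:1](N)=[N:8]/C`

Read the drawing from the reacting atoms outward: N2 carries a hydroxyl group, N8 carries a methyl group, and C1, which joins these two nitrogens, carries an amino group, while C4 on N2 carries one hydrogen and a double bond to a nitrogen that has a hydrogen of its own. The step as drawn is `[H]/N=[CH:4]/[N:2](O)/[C:1](N)=[N:8]/C>>[H]/N=[CH:4]/[N:8](C)/[C:1](N)=[N:2]/O`. This step is classed by the bonds that change in it: a carbon-nitrogen bond forms, a carbon-nitrogen bond breaks, a carbon-nitrogen single bond becomes a double bond and a carbon-nitrogen double bond becomes a single bond; the other members are steps that start from one molecule, taken from two public data sets and computed anew, that share this pattern. Membership goes by the changing bonds and by which of them share an atom, not by what else the molecule bears; the largest member has 9 non-hydrogen atoms. The reactant is an open chain with no ring in it. N2 is bonded to three heavy atoms: C1, C4 and the hydroxyl oxygen. N8 has a double bond to C1 and a single bond to its methyl carbon. C4 and N8 are linked through N2 and C1, with no bond between them in the reactant. The imine unit on C4 is the part that changes its place: the C4-N2 bond breaks and the new bond N8-C4 forms. C1-N2 rises to a double bond, and N8-C1 drops to a single bond. At the saddle point the reacting atoms C4, N2, C1 and N8 form a ring of four atoms. In the product N8 bears C1, C4 and the methyl group, all by single bonds, and N2 bears the hydroxyl group and a double bond to C1. Geometries from B3LYP-D3(BJ)/def2-SVP; on them electronic energies in the gas phase, barriers from the minimum at the reactant end of the path. The barrier of this step: 35.8 kcal/mol at M06-2X/def2-TZVP; 34.2 kcal/mol at ωB97M-V/def2-TZVP; the move, -1.6 kcal/mol. Among the 83 steps of its class computed alike the median move is -1.7 kcal/mol; between -2.7 kcal/mol and -1.2 kcal/mol lie eight of ten: this step lies inside that span. For a next step computed alike expect the barrier at ωB97M-V/def2-TZVP within 1.0 kcal/mol of its barrier at M06-2X/def2-TZVP plus the class's median: of the steps counted, eight of ten or more bear that out. Taken as it is, this step's barrier at M06-2X/def2-TZVP misses the one at ωB97M-V/def2-TZVP by 1.6 kcal/mol; the class's median added gives a sum of 34.1 kcal/mol, 0.1 kcal/mol away: within the allowance. This step belongs to the 83 steps counted.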